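`CC(C)[N+:6](=[CH2:4])[C-:2](C#N)[C:3](CC#N)=[O:5]`

The bond to make is C4-O5, in this reaction as drawn: `CC(C)[N+:6](=[CH2:4])[C-:2](C#N)[C:3](CC#N)=[O:5]>>CC(C)[N:6]1[CH2:4][O:5][C:3](CC#N)=[C:2]1C#N`. As drawn, from left to right, this step is a ring closure of an acyl azomethine ylide to a 4-oxazoline. The new bond ties the methylene end, C4, to the carbonyl oxygen, O5. In the drawing, N6-C4 drops to a single bond, C3-O5 drops to a single bond, and C2-C3 rises to a double bond. C2 keeps its cyano group, C3 its cyanomethyl group and N6 its isopropyl group. The reactant has a formal plus on N6 and a formal minus on C2, and the product has neither. The product holds a five-membered ring.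

For someone planning to make this ring, what does "the barrier" actually mean? How high is the climb from the reactant? Which number appears for each kind of energy? What happens to that number when the method changes and the structures stay put? And where does the step end?

Unless something else is named, barriers are counted from the reactant at its lowest located minimum and given in electronic energy, in the gas phase, at ωB97M-V/def2-TZVP//B3LYP-D3(BJ)/def2-SVP. For this ring closure, the calculation finds a barrier of 6.9 kcal/mol at ωB97M-V/def2-TZVP//B3LYP-D3(BJ)/def2-SVP in the gas phase, in electronic energy, above the reactant at its lowest located minimum. The first correction brings a barrier of 6.8 kcal/mol at ωB97M-V/def2-TZVP//B3LYP-D3(BJ)/def2-SVP in the gas phase, in electronic energy with zero-point energy, above the reactant at its lowest located minimum. Next comes a barrier of 6.4 kcal/mol at ωB97M-V/def2-TZVP//B3LYP-D3(BJ)/def2-SVP in the gas phase, in enthalpy, above the reactant at its lowest located minimum. The free-energy figures start with a barrier of 7.5 kcal/mol at ωB97M-V/def2-TZVP//B3LYP-D3(BJ)/def2-SVP in the gas phase, in free energy (harmonic, 1 atm), above the reactant at its lowest located minimum. A change of standard state brings a barrier of 7.5 kcal/mol at ωB97M-V/def2-TZVP//B3LYP-D3(BJ)/def2-SVP in the gas phase, in free energy (harmonic, 1 M), above the reactant at its lowest located minimum.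

The treatment of low modes after Grimme gives each vibration an entropy between that of a harmonic oscillator and that of a free rotor, closer to the rotor the softer the vibration, while zero-point energy and enthalpy stay harmonic. Applied to this saddle point, it gives a barrier of 7.2 kcal/mol at ωB97M-V/def2-TZVP//B3LYP-D3(BJ)/def2-SVP in the gas phase, in free energy (low modes after Grimme, 1 atm), above the reactant at its lowest located minimum. The other standard state brings a barrier of 7.2 kcal/mol at ωB97M-V/def2-TZVP//B3LYP-D3(BJ)/def2-SVP in the gas phase, in free energy (low modes after Grimme, 1 M), above the reactant at its lowest located minimum.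

Now keep the structures and swap the method. One set of structures, the saddle point and the minima on both sides as optimised at B3LYP-D3(BJ)/def2-SVP, gives a barrier in electronic energy above the reactant at its lowest located minimum in the gas phase of 8.9 kcal/mol at B3LYP-D3(BJ)/def2-SVP, 7.9 kcal/mol at ωB97X-D/6-311+G(d,p), 7.7 kcal/mol at ωB97X-D/def2-SVP and 6.9 kcal/mol at ωB97M-V/def2-TZVP. Taking the geometry's own level as the reference, from B3LYP-D3(BJ)/def2-SVP to ωB97X-D/6-311+G(d,p)//B3LYP-D3(BJ)/def2-SVP the barrier, counted from the reactant at its lowest located minimum, moves by 1.0 kcal/mol: the two values count as about the same; both barriers are in electronic energy in the gas phase. The second comparison uses the smaller basis set named in it: from B3LYP-D3(BJ)/def2-SVP to ωB97X-D/def2-SVP//B3LYP-D3(BJ)/def2-SVP the barrier, counted from the reactant at its lowest located minimum, falls by 1.2 kcal/mol; both barriers are in electronic energy in the gas phase.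

Closing the ring gives a reaction energy of -7.9 kcal/mol at ωB97M-V/def2-TZVP//B3LYP-D3(BJ)/def2-SVP in the gas phase, in electronic energy, between the minima at the two ends of the path. The step also has a reaction energy of -1.6 kcal/mol at B3LYP-D3(BJ)/def2-SVP in the gas phase, in electronic energy, between the minima at the two ends of the path.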